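How does the step `CCOc1ccc[n:2]c1.C=CC[CH2:3][Cl:1]>>C=CC[CH2:3][n+:2]1cccc(OCC)c1.[Cl-:1]` run, and how high is its barrier?

The reacting atom of the first partner is N2, the ring nitrogen. The ethoxy group sits on the ring, with a single ring carbon between its carbon and N2. In the second partner, C3 is a methylene carbon that bears Cl1. The other neighbour of C3 is a second methylene group, and that group carries the vinyl group. Two bonds change: N2-C3 forms and C3-Cl1 breaks. As drawn, N2 ends with a formal positive charge and Cl1 ends as chloride.

As drawn, from left to right, this step is a Menshutkin-type alkylation of an azine at nitrogen by an alkyl halide.

The forecaster reasoned that substitution at a saturated carbon would couple the two bond changes through a single saddle, with no intermediate. It reasoned that the vinyl group would give C3 no allylic help and that the ethoxy group would leave N2 close to the parent pyridine in nucleophilicity. The forecaster argued that an unactivated primary chloride would be a modest substrate and that separating charges would cost energy; it guessed the height of the barrier on those grounds. The forecaster reasoned that chloride would have to depart before full charge could be stabilised. The forecaster concluded that the transition state would be late. It expected C3-Cl1 to change before N2-C3.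

Energies are given in electronic energy at B3LYP-D3(BJ)/ma-def2-SVP (with p functions on hydrogen) in a conductor-like polarizable continuum model of acetonitrile, unless something else is named, and a barrier is counted from the complex of the two partners; the geometries were optimised in that medium too. By bond order is meant the Wiberg bond order in the IAO basis, by charge the IAO charge.

The atoms to watch are N2, C3 and Cl1: 5% into the stretch of the path in which the bonds change, the electronic energy at B3LYP-D3(BJ)/ma-def2-SVP (with p functions on hydrogen) in a conductor-like polarizable continuum model of acetonitrile stands at 8.8 kcal/mol above the complex of the two partners; N2-C3 is 2.57 Å long (bond order 0.05), C3-Cl1 is 1.94 Å long (0.86).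

Where does the transition state lie? The transition state comes at 40% of the stretch of the path in which the bonds change. The blind forecast that the transition state would be late does not hold: judged by how far the bond changes have come at the transition state, 39% on average (under 40% early, over 60% late), the transition state is early; the per cent of the stretch says where it lies on the way, which is another measure.

How high is this saddle? The climb comes out as a barrier of 22.7 kcal/mol in electronic energy above the complex of the two partners at ωB97M-V/def2-TZVP//B3LYP-D3(BJ)/ma-def2-SVP (with p functions on hydrogen) in a conductor-like polarizable continuum model of acetonitrile. The path's own profile has a barrier of 16.2 kcal/mol in electronic energy above the complex of the two partners at B3LYP-D3(BJ)/ma-def2-SVP (with p functions on hydrogen) in a conductor-like polarizable continuum model of acetonitrile. The blind forecast of 23.0 kcal/mol for the barrier in electronic energy above the complex of the two partners at B3LYP-D3(BJ)/ma-def2-SVP (with p functions on hydrogen) in a conductor-like polarizable continuum model of acetonitrile was 6.8 kcal/mol too high.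

Do N2-C3 and C3-Cl1 change together or one after the other? C3-Cl1 reaches half of its change at 41% of the stretch of the path in which the bonds change; N2-C3 reaches half of its change at 57% of that stretch. The blind forecast that C3-Cl1 would change before N2-C3 along the path has the numbers leaning in its favour: they put C3-Cl1 ahead, though not by enough on every measure for a firm call.

In how many stages does the path run? The forecast that the path would run in one stage holds: along the path the bonds change in one stage.

Then come N2, C3 and Cl1 once more: 97% into the stretch of the path in which the bonds change, the electronic energy at B3LYP-D3(BJ)/ma-def2-SVP (with p functions on hydrogen) in a conductor-like polarizable continuum model of acetonitrile stands at 9.5 kcal/mol below the complex of the two partners; N2-C3 is 1.64 Å long (bond order 0.85), C3-Cl1 is 2.89 Å long (0.04). At 97% of that stretch the path is not yet at its end: the energy there lies 15.4 kcal/mol above the minimum at the product end of the path. The calculation gives a -24.9 kcal/mol reaction energy in electronic energy between the minima at the two ends of the path at B3LYP-D3(BJ)/ma-def2-SVP (with p functions on hydrogen) in a conductor-like polarizable continuum model of acetonitrile. With the geometries unchanged, a better level, ωB97M-V/def2-TZVP, gives this step a reaction energy of -17.9 kcal/mol.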